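Start at the reactant end of the path, where no bond has started to change yet, and write the whole step out with its labels: `N#Cc1cccc([C@:6]23O[C@H:2]([CH:3]=[CH:9]2)[C:4](C(F)(F)F)=[C:5]3C(F)(F)F)c1>>N#Cc1cccc(-[c:6]2o[cH:2][cH:3][cH:9]2)c1.FC(F)(F)[C:4]#[C:5]C(F)(F)F`. As drawn, from left to right, this step is a retro-Diels-Alder loss of an alkyne from a 7-oxanorbornadiene to a furan.

Note to self: read the reactant off the labels slowly. It is a bicycle with two bridgehead carbons, C6 and C2. Three bridges join them: the oxygen atom, the pair C9 and C3, and the pair C5 and C4. C9-C3 is a double bond in the reactant, and so is C4-C5. The six carbons C6, C9, C3, C2, C4 and C5 make a six-membered ring, and the oxygen links C6 to C2 across it.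

Now the groups. C6 carries the aryl group, a phenyl ring with a cyano group meta to the point of attachment. C2 carries a hydrogen, so the two bridgeheads differ as drawn. C4 and C5 each bear a trifluoromethyl group and no hydrogen. C3 and C9 each bear one hydrogen.

Then the bonds. Two bonds break: C6-C5 and C2-C4. They share no atom. C6-C5 joins the aryl-bearing bridgehead to a carbon with a trifluoromethyl group, and C2-C4 joins the hydrogen-bearing bridgehead to the other such carbon. These two bonds are all that tie the pair C4 and C5 to the rest of the molecule. With both cut, that pair leaves as the alkyne, a trifluoromethyl group on each end, and C4-C5 rises to a triple bond.

No new bond forms between atoms that start unbonded: every pair bonded in the products is already bonded in the reactant. The other five ring atoms, the oxygen, C2, C3, C9 and C6, already make a five-membered ring in the reactant, and that ring becomes the furan. Inside it, C6-C9 rises to a double bond, C3-C2 rises to a double bond, and C9-C3 drops to a single bond. The oxygen is bonded to C6 and C2 at both ends of the step. In the furan the aryl group is still on C6 and the hydrogen still on C2. One molecule goes in, two come out.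

How far a bond has come means the share that it has made of its change in Wiberg bond order between the path's two ends; energies are electronic, at B3LYP-D3(BJ)/def2-SVP, in the gas phase, counted from the minimum at the reactant end of the path. This step's barrier is 28.5 kcal/mol and its reaction energy +10.8 kcal/mol. The saddle point in numbers: C6-C5 2.33 Å (bond order 0.28) and C2-C4 2.02 Å (bond order 0.44). On the mean the two breaking bonds have come 62% of their way at the saddle point; the 90 steps of its class computed alike show a median of 60%, eight of ten between 59% and 62%: this step lies at the upper edge of that span, within a point of its end. Cut in two at their median reaction energy, +11.2 kcal/mol, these steps stand so: the less uphill half has its saddle points at a median of 60%, the other half at 61%: within a point of each other: in this class the two halves do not part; this step is of the less uphill half. Beside two other classes computed alike, from the most downhill on, each with its median reaction energy and the median of how far the bonds have come at its saddle points: 57 steps of the kind a 1,3-dipolar cycloaddition of an azomethine imine to an alkyne: -58.7 kcal/mol, 24%; 54 steps of the kind a ring closure of an alpha-diazoimine to a 1,2,3-triazole: -22.4 kcal/mol, 20%; this step's own class, 90 steps: +11.2 kcal/mol, 60%. In this step's class the bonds have come within 2 points of the class's median in eight of ten or more of the steps: so much to allow for on a next step of the class.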